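Which bonds change when this sulfide meets this peracid, and how high is the barrier?

Let us begin with the groups that sit on and next to the reacting atoms in `C=C[S:1]CC.C[C:3](=[O:6])[O:8][OH:7]>>C=C[S@:1](CC)=[O:7].C[C:3]([OH:6])=[O:8]`. The step drawn here, read from left to right, is an oxidation of a sulfide or thiophene at sulfur by a peracid.

The sulfide is ethyl vinyl sulfide. Its S1 stands between two carbon groups: a vinyl group on one side, with its carbon-carbon double bond directly attached to sulfur, and an ethyl group on the other. S1 carries no oxygen and no hydrogen. The peracid is peracetic acid. Its C3 bears a methyl group, a double bond to O6 and a single bond to O8. O8 is joined by a single bond to O7, and O7 bears H7 at the end of the chain. The vinyl group, the ethyl group and the methyl group carry no labels, and their bonds stay as drawn.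

Six bonds change in the same step. The O7-O8 bond breaks and the S1-O7 bond forms, so O7 passes from the peracid to sulfur. The O7-H7 bond breaks as well and the H7-O6 bond forms, so H7 passes from O7 to the carbonyl oxygen O6. C3-O6 drops to a single bond, and O8-C3 rises to a double bond.

On the right stand a sulfoxide and acetic acid. In the sulfoxide, S1 now bears the vinyl group, the ethyl group and O7, and it is drawn as one of two mirror-image forms at sulfur. In the acid, C3 now bears a hydroxyl group through O6 and a carbonyl oxygen in O8.

Both barriers count from the separated molecules, at B3LYP-D3(BJ)/def2-SVP, with geometries and harmonic frequencies of that level, as ideal gases at 298.15 K and 1 atm each; in this class two molecules meet at the saddle point. From electronic to Gibbs free energy a barrier adds three changes: zero-point energy, thermal enthalpy, and entropy times minus the temperature. In electronic energy 6.8 kcal/mol, in free energy 16.6 kcal/mol: this reaction's correction comes to +9.8 kcal/mol. The entropy term alone comes to +10.0 kcal/mol: at the saddle point two molecules move as one unit, and free motion has turned into vibration. Over 69 counted reactions of the class: a median of +10.5 kcal/mol, +9.8 kcal/mol to +11.9 kcal/mol for four in five; here it lies at the lower end of that range. Adding 10.5 kcal/mol to the electronic barrier of each of these reactions gave the one in free energy to within 1.4 kcal/mol in at least four cases in five: the margin to keep. For this reaction the sum is 17.3 kcal/mol, the computed barrier 16.6 kcal/mol: a gap of 0.7 kcal/mol, inside the margin.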